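Take the two reactants as you would draw them, the fluoro member `[CH2:1]=[CH:4]/[C:7](F)=[CH:10]\[CH:8]=[CH:9]/[CH3:5]` and the methyl member `[CH2:1]=[CH:4]/[C:7](C)=[CH:10]\[CH:8]=[CH:9]/[CH3:5]`. What sits on the reacting atoms? At the two ends of the chain the members are identical: C5 carries three hydrogens, H5 among them, and C1 is a methylene end. H5 moves from C5 to C1, so H5-C5 breaks and H5-C1 forms. Meanwhile the double bonds shift by one place along the seven carbons C1, C4, C7, C10, C8, C9 and C5.

Where is the one change? The group that differs, fluoro or methyl, stands on C7, two bonds from C1 and four from C5. C7 neither gains nor loses a bond to another atom, but C7-C4 rises to a double bond and C10-C7 drops to a single bond.

What would you guess from the structures alone? The forecaster expected neither group to have a strong electronic handle on the barrier, and it reasoned that only second-order effects would remain. The forecaster pictured the chain coiling until its ends could share H5, and it thought this would press the group on C7 against the hydrogens on C4 and C10. A compact fluorine should tolerate that better than a methyl group. Fluorine should also withdraw density through the sigma bonds, and the forecaster thought a slightly electron-rich framework around a slightly protonic hydrogen would suit it marginally better. The forecaster expected the fluoro member to have the lower barrier, and it guessed a figure for the gap.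

Now for the energies. What follows is electronic energy at ωB97M-V/def2-TZVP on geometries from B3LYP-D3(BJ)/def2-SVP in the gas phase wherever nothing else is named, with each barrier counted from the reactant at its lowest located minimum. On the direction of the effect, the blind forecast that the fluoro member would have the lower barrier holds: the barrier in electronic energy above the reactant at its lowest located minimum at ωB97M-V/def2-TZVP//B3LYP-D3(BJ)/def2-SVP in the gas phase for the methyl member, 30.2 kcal/mol, is higher than that for the fluoro member, 28.9 kcal/mol. The blind forecast of 1.5 kcal/mol for the gap by which the fluoro member would lie below the other, both barriers taken in electronic energy above the reactant at its lowest located minimum at ωB97M-V/def2-TZVP//B3LYP-D3(BJ)/def2-SVP in the gas phase, came out 0.2 kcal/mol too large, which counts as a hit. From one member to the other, the barrier in electronic energy above the reactant at its lowest located minimum at ωB97M-V/def2-TZVP//B3LYP-D3(BJ)/def2-SVP in the gas phase of the fluoro member lies 1.3 kcal/mol below that of the methyl member.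

Now look at each transition state. C1 is the reacting end two bonds from the changed group. What do you find at the bond to it, and at the bond H5 leaves? H5-C1 at the transition state of the fluoro member, 1.37 Å, and H5-C5, 1.37 Å, are about the same. Turn to the other member: H5-C1 at the transition state of the methyl member, 1.38 Å, and H5-C5, 1.36 Å, are about the same.

How far has each bond come? The bond orders are of Wiberg's kind, in the IAO basis, at B3LYP-D3(BJ)/def2-SVP. At the transition state of the fluoro member, H5-C5 and H5-C1 are about equally far along, and H5-C5 and H5-C1 are about equally far along at the transition state of the methyl member. The two members are about the same in the H5-C1 distance, the H5-C5 distance, the share of its change in bond order that H5-C1 has made and the share of its change in bond order that H5-C5 has made, all at the transition state. Where on the path does the saddle point sit? The transition state is central in both members.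

And where does the step end? The reaction energy in electronic energy between the separate, relaxed molecules of the two sides at ωB97M-V/def2-TZVP//B3LYP-D3(BJ)/def2-SVP in the gas phase for the methyl member, 3.4 kcal/mol, is higher than that for the fluoro member, 1.4 kcal/mol.

One more pair of numbers comes from the method behind the geometries. The calculation also holds a barrier for the fluoro member of 23.3 kcal/mol in electronic energy above the reactant at its lowest located minimum at B3LYP-D3(BJ)/def2-SVP in the gas phase. Beside it stands a barrier for the methyl member of 24.3 kcal/mol in electronic energy above the reactant at its lowest located minimum at B3LYP-D3(BJ)/def2-SVP in the gas phase.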